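In `C=C[C:1]([CH:5]=[CH2:7])=[O:8].C1C[CH:6]=[CH:3]O1>>C=C[C:1]1=[CH:5][CH2:7][C@H:3]2OCC[C@H:6]2[O:8]1` the bonds to be made are C7-C3 and O8-C6, and none has to be broken outright. As drawn, from left to right, this step is a hetero-Diels-Alder reaction of a heterodiene with an alkene.

The heterodiene `C=C[C:1](=[O:8])[CH:5]=[CH2:7]` is divinyl ketone: the carbonyl carbon C1 carries the oxygen O8 and two vinyl groups. One of these vinyl groups takes part; its inner carbon is C5 and its terminal methylene carbon is C7, and the reacting chain runs O8, C1, C5, C7. The other vinyl group stays on C1 unchanged. The alkene `[CH:6]1=[CH:3]OCC1` is dihydrofuran, a five-membered ring with one oxygen atom and the double bond C3-C6. C3 is bonded to the ring oxygen and bears one hydrogen; C6 is bonded to a ring methylene group and bears one hydrogen.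

The new bond C7-C3 joins the terminal methylene carbon to the oxygen-bearing alkene carbon, and the new bond O8-C6 joins the carbonyl oxygen to the other alkene carbon. Three bonds of the starting molecules drop to single bonds: C7-C5, C1-O8 and C3-C6. C5-C1 rises to a double bond. At the transition state the reacting atoms form a ring of six atoms, and the shape is exo.

The product carries a new six-membered ring of O8, C1, C5, C7, C3 and C6, fused to the retained five-membered ring through C3-C6; C1 keeps its vinyl group, and C3 and C6 are now stereocentres, each with one hydrogen.

Both barriers are electronic energies in the gas phase, counted from the separated molecules, on geometries from B3LYP-D3(BJ)/def2-SVP. From B3LYP-D3(BJ)/def2-SVP to B3LYP-D3(BJ)/def2-TZVP this step's barrier goes from 16.3 kcal/mol to 19.9 kcal/mol: by +3.6 kcal/mol. That move has a median of +3.8 kcal/mol in its class (153 steps computed alike) and runs from +3.0 kcal/mol to +4.5 kcal/mol in eight of ten: this step lies inside that span. For a next step of this class computed alike: add the class's median to the barrier at B3LYP-D3(BJ)/def2-SVP and allow for 0.8 kcal/mol: so near the sum came to the barrier at B3LYP-D3(BJ)/def2-TZVP in eight of ten or more of these steps. Held against this step: the sum, 20.1 kcal/mol, lies 0.2 kcal/mol from the barrier at B3LYP-D3(BJ)/def2-TZVP, 19.9 kcal/mol: inside the allowance.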